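Groups first, and we put `o1c2c(cc(C(O)=O)c1=O)[cH:6][c:4](-[c:5]1[cH:8]c3C(CCC(C)(c3c[c:1]1[CH3:3])C)(C)C)[c:7](O)c2`, compound P, on the board. Next to the axis of compound P, C7 bears a hydroxy group, C6 bears a hydrogen, C1 bears a methyl group and C8 bears a hydrogen. The bond C5-C4 ties the benzene ring of a tetramethyl tetralin unit to the benzene ring of a coumarin that carries a carboxylic acid on its lactone ring. The neural network potential OrbMol v2 produced both geometries and energies. Beside it we draw `c1(c2c(c(O)cc1)[c:12]([c:15]([c:17](c2)C)-[c:14]1[c:10](c2c(c(OC)cc(C)c2)c([cH:9]1)O)[OH:16])[O:11]C)O`, compound Q. Around C14-C15 of compound Q, C17 bears a methyl group, C12 bears a methoxy group, C10 bears a hydroxy group and C9 bears a hydrogen. C14 and C15 each belong to a naphthalene unit: the C14 unit also carries a methoxy group, a methyl group and a hydroxy group on its rings, and the C15 unit carries further hydroxy groups. The step, each time, is the passage of two linked aromatic rings through a common plane. We finish the row with `[c:21]1(O)[c:18](-[c:23]2[n:25]nc(c[c:22]2[CH3:24])N[C@@H]2N(CCC2)CC)[cH:20]ccc1`, compound R. Of the four atoms beside the axis of compound R, C21 bears a hydroxy group, C20 bears a hydrogen, C22 bears a methyl group and N25 is bare. C23 sits in a pyridazine ring, with an amino link out to an ethyl-substituted pyrrolidine ring, and C18 sits in a phenol ring. With all of them drawn, we ask the question of the board: how do the barriers rank? We walk compound P through the plane. At the saddle point C1 of compound P faces C6 and C8 faces C7. At the saddle point the angle between the two ring planes of compound P comes to 0°; it is about 65° before the turn and about 65° after the turn. H3 sits on the methyl group at C1, and H6 sits on C6. Where C1 of compound P passes C6, the nearest approach is H3···H6 at 1.91 Å. Now we walk compound Q, where O16 carries H16 and O11 is the methoxy oxygen on C12. In the flat form of compound Q C10 lines up with C12, and C9 with C17. The angle between the two ring planes of compound Q goes from about 70° before the turn to 4° in the transition state and to about 60° after the turn. Before the turn the contact H16···O11 of compound Q is 3.7 Å, at the saddle point 1.6 Å, after the turn 2.0 Å. C10-O16 of compound Q turns as well on the way. Last we walk compound R, where H24 sits on the methyl group at C22 and H20 sits on C20. In the flat form of compound R C22 lines up with C20, and N25 with C21. At the saddle point the twist about C23-C18 of compound R comes to 0°; it is about 35° before the turn and about 35° after the turn. At the transition state, where C22 of compound R meets C20, H24···H20 is down to 1.99 Å. Now we turn to the energy column on the board. Gas-phase electronic energy is meant, counted from the first minimum. We write down a saddle point 12.0 kcal/mol above the start for compound P. One starting conformer of each molecule was followed. Beneath it we write a climb of 24.7 kcal/mol to the saddle point for compound Q, and then a saddle point 2.5 kcal/mol above the start for compound R. The potential aims to copy ωB97M-V with def2-TZVPD. The end of compound P lies at 0.0 kcal/mol against the start, which counts as level. A single transition state was computed for each molecule, and others may exist. The end of compound Q lies at 0.2 kcal/mol against the start, which counts as level. From the lowest barrier to the highest the order is compound R, compound P, compound Q. The end minus the start of compound R comes to 0.1 kcal/mol, and the two count as level. These are different molecules, so a gap in barrier need not come from the axis alone.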